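Which bonds change in the step `CO/[C:5](=[N:3]\C)[N-:1][N+:4]#[C:2]c1ccncc1>>CO[c:5]1[n:3](C)[c:2](-c2ccncc2)[n:4][n:1]1`, and what stands at the reacting atoms?

As drawn, from left to right, this step is a ring closure of an N-imidoyl nitrile imine to a 4H-1,2,4-triazole.

One bond has to be made, C2-N3, and none has to be broken. The reactant carries the open chain C2, N4, N1, C5, N3, and the new bond joins the two ends of that chain into a five-membered ring. C2-N4 is a triple bond in the reactant and a double bond in the Kekulé form of the product. C5-N3 drops to a single bond. N1-C5 rises to a double bond. In the reactant, N4 bears a formal positive charge and N1 a formal negative charge; the product is drawn with neither. C2 bears a pyridine ring, attached through the carbon para to the pyridine nitrogen. C5 bears a methoxy group. N3 bears a methyl group, and in the product this nitrogen is bonded to C2 and C5 as well as to that methyl carbon.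

One level serves throughout, B3LYP-D3(BJ)/def2-SVP, and the energies are electronic; the zero of every barrier is the reactant at its lowest located minimum; a solvent model enters by single points alone, on the geometries optimised in the gas phase.

This step's barrier is 5.4 kcal/mol in the gas phase and 6.7 kcal/mol in a conductor-like polarizable continuum model of acetonitrile: a change of +1.3 kcal/mol.

Looking at all 65 counted steps of this class, the median shift of the barrier is +0.9 kcal/mol; eight of ten lie between +0.1 kcal/mol and +1.4 kcal/mol; this step is one of the counted; it lies within that span.

When a further step of the class is taken up, the estimate of the barrier in the conductor-like model of acetonitrile is the value in the gas phase plus 0.9 kcal/mol, the margin being 0.8 kcal/mol, the span's greatest distance from the median; that margin is on the change of medium alone; more than half of the median shift is margin here (0.8 kcal/mol of 0.9 kcal/mol): the direction carries to a further step, the size much less so.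

Taking this step as the case, 5.4 kcal/mol plus 0.9 kcal/mol is 6.3 kcal/mol; the calculation in the conductor-like model of acetonitrile gives 6.7 kcal/mol, a distance of 0.4 kcal/mol, inside the margin; had nothing been added, 1.3 kcal/mol would lie between the two.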